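What could the forecaster see? Only drawings, the list of changing bonds, and the question. No energy, no length, no bond order. I work from the same drawings.

The reactant is `C[C:3]1=[C:7]=[N:9][CH2:4][O:1][CH2:5]1`. It is one ring of six atoms. I read round it: C3, C7, N9, C4, O1, C5, and back to C3. C3 carries a methyl group. C3 is doubly bonded to C7, and C7 is doubly bonded to N9. The products are `[O:1]=[CH2:4]` and `C[C:3]([C:7]#[N:9])=[CH2:5]`.

I set the drawings side by side. C4-N9 breaks. C5-O1 breaks. That takes O1 and C4 out as one small molecule, and C4-O1 rises to a double bond. In the other product C5-C3 rises to a double bond. C3-C7 drops to a single bond. C7 and N9 make up a cyano group there. Two bonds break, and the reacting atoms form a ring of six atoms at the saddle point.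

Now the forecast. The forecaster reasoned that cumulated double bonds inside a ring of this size leave the reactant badly destabilised. It reasoned that opening the ring would let C7 and N9 straighten into a linear cyano group. The barrier should therefore come out below that of an ordinary fragmentation of this type, the forecaster thought. For the geometry it expected both breaking bonds stretched and neither cleaved. The forecaster argued that the developing carbonyl group and the new alkene would push C5-O1 further. It expected C5-O1 to be the longer of the two. The forecaster thought that N9 was still partly engaged in the cumulated system, so that C4-N9 should stretch less. As for position, the forecaster judged that both bonds would be extended past their normal lengths, and it guessed a central transition state.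

I commit to that retelling and turn to the numbers.

The RGD1 data set reports no path followed from this saddle point at a DFT level; it assigned the saddle point to this reaction with a trained classifier. The saddle point and the energies are the set's: electronic energies at B3LYP-D3/TZVP in the gas phase, each side as the set optimised it, each molecule on its own. Ours, at B3LYP-D3(BJ)/def2-SVP on the set's geometries, are the bond orders (Wiberg, IAO basis) and the IAO charges.

I take the nitrogen side of the ring. The optimised saddle point has a C4-N9 distance of 1.96 Å at the transition state. On that length, the forecast of 2.05 Å for C4-N9 was 0.09 Å too long, which counts as a hit.

Next the oxygen side. Here the geometry shows a C5-O1 distance of 1.65 Å. The forecast of 2.18 Å for C5-O1 was 0.53 Å too long. The guess that C5-O1 would be the longer of the two breaking bonds does not hold.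

How much bonding remains in each? The bond order of C4-N9 at the transition state, 0.47, is smaller than that of C5-O1, 0.68. As shares of the whole change: C4-N9 has made 52% of its change in bond order at the transition state, and C5-O1 has made 29% of its change in bond order. At the transition state, C5-O1 is less advanced than C4-N9. The bonds inside the ring that change order show a C4-O1 bond order of 1.34 at the transition state and an N9-C7 bond order of 2.33. One figure describes the evenness of all this, a synchronicity of 0.73 at the transition state. On average the two breaking bonds stand at 41% of their change in bond order at the transition state. Where does that place the saddle point? The blind forecast that the transition state would be central holds: the saddle point is central.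

Energies now. For the whole step the calculation finds a reaction energy of -34.2 kcal/mol. The back reaction faces a reverse barrier above the separate products that comes to 39.5 kcal/mol. In the forward direction there is a 5.3 kcal/mol barrier above the reactant. Against that figure, the blind forecast of 24.0 kcal/mol for the barrier was 18.7 kcal/mol too high.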